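Two molecules stand at the start, the nitrile ylide `[CH:7]#[N+:9][CH2-:5]` and the alkyne `CCOC(=O)C[C:3]#[CH:8]`. In the ylide, N9 bears the formal positive charge and sits between C7 and C5. C7 carries one hydrogen and is triple-bonded to N9, while C5 is a methylene end with the formal negative charge. Neither C7 nor C5 bears any group other than hydrogen. In the alkyne, C8 is the terminal carbon and carries one hydrogen. C3 carries the side chain, in which a methylene carbon separates C3 from the carbonyl carbon of the ethyl ester group.

Each end of the ylide has to find a carbon of the alkyne, and the two ends can be paired with those carbons in two ways. Path 1 is drawn as `[CH:7]#[N+:9][CH2-:5].CCOC(=O)C[C:3]#[CH:8]>>CCOC(=O)C[C:3]1=[CH:8][CH:7]=[N:9][CH2:5]1`. Here C7-C8 forms and C5-C3 forms. Path 2 takes the opposite pairing, `[CH:7]#[N+:9][CH2-:5].CCOC(=O)C[C:3]#[CH:8]>>CCOC(=O)C[C:3]1=[CH:8][CH2:5][N:9]=[CH:7]1`. Here C7-C3 forms and C5-C8 forms. Each product, `CCOC(=O)C[C:3]1=[CH:8][CH:7]=[N:9][CH2:5]1` on path 1 and `CCOC(=O)C[C:3]1=[CH:8][CH2:5][N:9]=[CH:7]1` on path 2, holds a five-membered ring. C8-C3 is drawn triple in the alkyne and double in each product, and C7-N9 is drawn triple in the ylide and double in each product. The products differ in what is attached to the carbon with the side chain: C3 is bonded to the methylene carbon C5 in the path 1 product and to C7 in the path 2 product.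

Which pairing should need the lower barrier? The forecaster reasoned that the ester group would stay out of conjugation with the triple bond and would leave the alkyne essentially unactivated. It judged that the polarity of the ylide would therefore decide the regiochemistry. The forecaster pictured C5 as the nucleophilic end of the ylide, with C7 the less nucleophilic one, which is probably mistaken, as in a simple nitrile ylide the nitrile carbon, here C7, is usually the more nucleophilic end. The forecaster argued that a nucleophile should prefer the unsubstituted terminus C8, in the mistaken belief that a developing electron deficiency would then sit on C3 beside the alkyl substituent, when such an attack in fact builds up negative charge on C3. Path 2 would pair C5 with C8, while on those premises path 1 would force C5 onto the substituted carbon C3 against what the forecaster took to be the natural polarity of the alkyne. The forecaster expected that path 2 would have the lower barrier, and it judged that a saturated substituent would give a limited electronic bias.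

For the barriers, what follows is electronic energy at ωB97M-V/def2-TZVP on geometries from B3LYP-D3(BJ)/def2-SVP in the gas phase, with each barrier counted from the separated molecules, wherever nothing else is named. The blind forecast that path 2 would have the lower barrier holds: the barrier in electronic energy above the separated molecules at ωB97M-V/def2-TZVP//B3LYP-D3(BJ)/def2-SVP in the gas phase on path 2, 7.1 kcal/mol, is lower than that on path 1, 8.6 kcal/mol. As to the size of the separation, the blind forecast of 2.0 kcal/mol for the gap by which path 2 would lie below the other, both barriers taken in electronic energy above the separated molecules at ωB97M-V/def2-TZVP//B3LYP-D3(BJ)/def2-SVP in the gas phase, came out 0.5 kcal/mol too large, which counts as a hit. In the calculation, the barrier in electronic energy above the separated molecules at ωB97M-V/def2-TZVP//B3LYP-D3(BJ)/def2-SVP in the gas phase of path 2 lies 1.5 kcal/mol below that of path 1. Path 2 is favoured over path 1, of the paths computed.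

What do the two saddle points look like, and how far have the new bonds come at each? For that second question, by bond order is meant the Wiberg bond order in the IAO basis, at B3LYP-D3(BJ)/def2-SVP. The optimised saddle point of path 1 shows lengths of 2.43 Å for C7-C8 and 2.46 Å for C5-C3 at the transition state of path 1. C7-C8 has made 20% of its change in bond order, and C5-C3 has made 21% of its change in bond order. Set against each other, at the transition state of path 1, C5-C3 and C7-C8 are about equally far along.

Path 2 brings the opposite pairing of atoms. C7-C3 at the transition state of path 2, 2.46 Å, and C5-C8, 2.43 Å, are about the same. In terms of bond order, C7-C3 has made 19% of its change in bond order at the transition state of path 2, and C5-C8 has made 22% of its change in bond order. The two contacts of this saddle point compare as follows in the calculation: C5-C8 and C7-C3 are about equally far along at the transition state of path 2. Placing each saddle point on its own path, the transition state is early in both paths.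

Turning from the saddle points to the two ring products, the reaction energy in electronic energy between the separate, relaxed molecules of the two sides at ωB97M-V/def2-TZVP//B3LYP-D3(BJ)/def2-SVP in the gas phase on path 1, -97.1 kcal/mol, and that on path 2, -96.7 kcal/mol, are about the same. A final comparison returns to the barriers: the barrier in electronic energy above the separated molecules at B3LYP-D3(BJ)/def2-SVP in the gas phase on path 1, 5.7 kcal/mol, and that on path 2, 4.8 kcal/mol, are about the same.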